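A: Two bonds have to break in `O=[c:8]1[o:3][c:1](-c2ccco2)[n:9][s:2]1>>O=[C:8]=[O:3].c1coc([C:1]#[N+:9][S-:2])c1`: C1-O3 and S2-C8. No new bond forms as drawn.

B: What does the ring look like at the start?

A: It has five members: C8, O3, C1, N9 and S2 in that order, with S2 bonded back to C8. C8 also carries a carbonyl oxygen outside the ring, and C1 carries the furan ring through a furan carbon.

B: Take the atoms one by one. What are the neighbours of C1?

A: In the reactant C1 is bonded to O3, N9 and the furan carbon. In the product it keeps N9 and the furan carbon, and C1-N9 rises to a triple bond.

B: And what happens to C8 and O3?

A: C1-O3 and S2-C8 break, so C8 and O3 part from the ring with the carbonyl oxygen. That fragment is carbon dioxide, `O=[C:8]=[O:3]`, and C8-O3 rises to a double bond.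

B: What remains on the other side?

A: The chain of C1, N9 and S2, with the furan ring still on C1: the nitrile sulfide `[S-:2][N+:9]#[C:1]c1ccco1`. As drawn, N9 carries a formal plus charge and S2 a formal minus charge, and S2 has N9 as its one neighbour.

B: Does the furan ring change at all?

A: It stands unchanged in the drawings on both sides, a second five-membered ring bonded to C1. All four bond changes lie at the atoms of the other ring, in the same step.

B: What does it cost to take that ring apart?

A: Energies are electronic, at B3LYP-D3(BJ)/def2-SVP; the barrier is counted from the minimum at the reactant end of the path; each number in a solvent rests on single points at the gas-phase geometries and is set against the gas phase; 0.5 kcal/mol or less counts as about the same. The calculation finds a barrier of 35.1 kcal/mol in the gas phase.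

B: Acetonitrile leaves the barrier unchanged to the tenth of a kcal/mol in the conductor-like model and lowers it by 0.3 kcal/mol in SMD: both count as about the same as in the gas phase.

A: Toluene leaves the barrier unchanged to the tenth of a kcal/mol in the conductor-like model and lowers it by 0.5 kcal/mol in SMD: both count as about the same as in the gas phase.

B: In the conductor-like model the barrier comes out about the same in acetonitrile and in toluene: 0.0 kcal/mol apart.

A: By charge is meant the IAO charge.

B: The labelled atoms are C1, O3, C8, S2 and N9, the ring atoms of the reactant as drawn: at them C1-O3 and S2-C8 break, C1-N9 rises to a triple bond and C8-O3 rises to a double bond.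

A: Signs aside, the labelled atoms bear 0.22 e less charge at the transition state than at the reactant end of the path.

B: Take 100 steps computed alike whose labelled atoms bear over 0.10 e less charge, signs aside, at the transition state: acetonitrile in the conductor-like model lowers the barrier in 31 of them, leaves it about the same in 36 and raises it in 33; this step is among the 36 with about the same barrier; in SMD acetonitrile leaves this step's barrier about the same. With the geometries unchanged, a better level, ωB97M-V/def2-TZVP, gives this step a gas-phase barrier of 43.3 kcal/mol.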